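In `C/[N:3]=[C:8](\O)[NH:7][CH:4]=O>>[H]/[N:7]=[C:8](\O)[N:3](C)[CH:4]=O` the bond to be made is C4-N3 and the bond to be broken is N7-C4. A carbon-nitrogen bond forms, a carbon-nitrogen bond breaks, a carbon-nitrogen single bond becomes a double bond and a carbon-nitrogen double bond becomes a single bond: this step and the other members of its class, steps that start from one molecule, taken from two public data sets and computed anew, share this pattern of bonds. Of a structure only the changing bonds, and which of them have an atom in common, decide on membership; 9 non-hydrogen atoms is the largest member's size. The reactant is a single open-chain molecule. Its methyl group stands on N3, which carries no hydrogen and is joined by a double bond to C8. C8 also carries a hydroxyl group and a single bond to N7. N7 bears one hydrogen and C4, the carbon of a formyl group; C4 holds one hydrogen and a double bond to oxygen. Both nitrogen atoms stand on C8, and the formyl group passes from N7 to N3, with C4 as the carbon that changes its nitrogen partner. The double bond of the nitrogen-carbon-nitrogen unit changes place as well: N7-C8 rises to a double bond and C8-N3 drops to a single bond. At the saddle point the reacting atoms C4, N3, C8 and N7 form a ring of four atoms. The product is an open chain in which the bond C4-N3 is new and N7-C8 has become a double bond: N3 now bears the methyl group, C8 and the formyl carbon, and N7 bears one hydrogen and C8. Barriers from the minimum at the reactant end of the path, in electronic energy, in the gas phase, on geometries optimised at B3LYP-D3(BJ)/def2-SVP. This step's barrier reads 40.6 kcal/mol at B3LYP/def2-SVP and 40.4 kcal/mol at B3LYP-D3(BJ)/def2-SVP, a move by -0.2 kcal/mol. That move has a median of 0.0 kcal/mol in its class (83 steps computed alike) and runs from -0.8 kcal/mol to +0.7 kcal/mol in eight of ten: this step lies inside that span. 0.0 kcal/mol: so small is the class's median move between B3LYP/def2-SVP and B3LYP-D3(BJ)/def2-SVP; for a next step of this class computed alike the allowance is what matters, 0.8 kcal/mol around the barrier at B3LYP/def2-SVP with the median added; eight of ten or more of the counted steps lay inside. If nothing is added, this step's barrier at B3LYP/def2-SVP is 0.2 kcal/mol off the one at B3LYP-D3(BJ)/def2-SVP; adding the median gives 40.6 kcal/mol and leaves 0.2 kcal/mol: within the allowance. This step is one of the 83 steps counted.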